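We have the step on the board: `COC[C:6](=[C:8]=[O:1])[C:7](C)=[O:2].C[C:5]#[CH:4]>>COC[c:6]1[c:8](=[O:1])[c:5](C)[cH:4][o:2][c:7]1C`. C6 carries a methoxymethyl group and stands between two carbons, the ketene carbon C8 and the carbonyl carbon C7. C8 holds the ketene oxygen O1, while C7 bears a methyl group and the carbonyl oxygen O2. On the alkyne, C5 bears a methyl group and C4 bears a hydrogen. Two bonds form, O2-C4 and C8-C5. The drawn product holds a six-membered ring, with its ketone oxygen outside the ring. Walking round that ring we meet O2, C7, C6, C8, C5 and C4. As drawn, from left to right, this step is a [4+2] cycloaddition of an alpha-oxoketene with an alkyne to a 4H-pyran-4-one.

What should these structures lead us to expect? The forecaster reasoned that C8 was strongly electrophilic. The forecaster thought that ketene carbons formed carbon-carbon bonds readily. It reasoned that O2 would be a weak nucleophile, and it expected C8-C5 to change before O2-C4. The forecaster reasoned that neutral partners would leave a zwitterion unstabilised; it expected one concerted stage with no intermediate. The forecaster thought an alkyne without an activating group would be a poor partner, and it judged that the electrophilic C8 would offset part of that cost. The forecaster pictured a central transition state.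

Now we turn from the drawing to the calculation. What follows is electronic energy at B3LYP-D3(BJ)/def2-SVP in the gas phase wherever nothing else is named, with each barrier counted from the complex of the two partners. The bond orders are of Wiberg's kind, in the IAO basis. Our eyes go to O2, C4, C8 and C5, the atoms of the two forming bonds. 4% into the stretch of the path in which the bonds change, the electronic energy at B3LYP-D3(BJ)/def2-SVP in the gas phase stands at 15.9 kcal/mol above the complex of the two partners; O2-C4 is 2.42 Å long (bond order 0.05), C8-C5 is 2.49 Å long (0.08).

Where does the transition state lie on this stretch? The transition state comes at 34% of the stretch of the path in which the bonds change. How far have the two forming bonds come at that point? The blind forecast that the transition state would be central does not hold: the two forming bonds have made 25% of their change in bond order at the transition state, on average: by that measure (under 40% early, over 60% late) it is early; where it lies on the way, in per cent of the stretch, is another measure.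

The next thing on the board is the height of that saddle point. For it, the calculation finds a 28.8 kcal/mol barrier in electronic energy above the complex of the two partners at ωB97M-V/def2-TZVP//B3LYP-D3(BJ)/def2-SVP in the gas phase. Beside it we write a 23.4 kcal/mol barrier in electronic energy above the complex of the two partners at B3LYP-D3(BJ)/def2-SVP in the gas phase. The blind forecast of 27.0 kcal/mol for the barrier in electronic energy above the complex of the two partners at B3LYP-D3(BJ)/def2-SVP in the gas phase lies 3.6 kcal/mol over the calculated value.

What of the sequence of the two forming bonds along the path? The blind forecast that C8-C5 would change before O2-C4 along the path has the numbers leaning in its favour: the bond orders put C8-C5 ahead, though the lead is not wide enough on every measure for a firm call. And the shape of the whole passage? The forecast that the path would run in one stage holds: along the path the bonds change in one stage.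

We take up O2-C4 and C8-C5 again at a second point of the path. 75% into the stretch of the path in which the bonds change, the electronic energy at B3LYP-D3(BJ)/def2-SVP in the gas phase stands at 8.0 kcal/mol below the complex of the two partners; O2-C4 is 1.77 Å long (bond order 0.78), C8-C5 is 1.59 Å long (0.90). At 75% of that stretch the path is not yet at its end: the energy there lies 50.3 kcal/mol above the minimum at the product end of the path. The calculation gives a reaction energy of -58.3 kcal/mol in electronic energy between the minima at the two ends of the path at B3LYP-D3(BJ)/def2-SVP in the gas phase.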